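Look at `Clc1cccc(C[C:7]#[CH:9])c1.C[B:5](Cl)[Cl:6]>>C[B:5](Cl)/[CH:9]=[C:7](/Cc1cccc(Cl)c1)[Cl:6]`: C9-B5 and C7-Cl6 have to form, and B5-Cl6 has to break. C9-C7, drawn triple on the left, stands double on the right. B5 keeps its methyl group and its other chlorine, C9 keeps its hydrogen, and C7 keeps the methylene group of the chlorinated benzene ring. As drawn, from left to right, this step is a haloboration of an alkyne, boron and the halogen adding to one side over four centres.

Now ask yourself: how high is the climb to this saddle point? And when somebody says "the barrier", which quantity do they mean, and counted from where? Unless something else is named, an energy here is an electronic energy at ωB97M-V/def2-TZVP on geometries from B3LYP-D3(BJ)/def2-SVP in the gas phase and a barrier is counted from the separated molecules. The calculation gives this step a 13.4 kcal/mol barrier above the separated molecules, in electronic energy at ωB97M-V/def2-TZVP//B3LYP-D3(BJ)/def2-SVP in the gas phase.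

What happens as you leave the bare electronic energy? Next comes a 14.0 kcal/mol barrier above the separated molecules, in electronic energy with zero-point energy at ωB97M-V/def2-TZVP//B3LYP-D3(BJ)/def2-SVP in the gas phase. The enthalpy of activation is the enthalpy of the transition state minus the enthalpy of the starting point. For this step you get a 13.5 kcal/mol barrier above the separated molecules, in enthalpy at ωB97M-V/def2-TZVP//B3LYP-D3(BJ)/def2-SVP in the gas phase. And free energy? Here you meet a 27.9 kcal/mol barrier above the separated molecules, in free energy (harmonic, 1 atm) at ωB97M-V/def2-TZVP//B3LYP-D3(BJ)/def2-SVP in the gas phase. Turn to the low modes, and the step has a 28.5 kcal/mol barrier above the separated molecules, in free energy (low modes after Grimme, 1 atm) at ωB97M-V/def2-TZVP//B3LYP-D3(BJ)/def2-SVP in the gas phase. What about the standard state? The harmonic route arrives at a 26.0 kcal/mol barrier above the separated molecules, in free energy (harmonic, 1 M) at ωB97M-V/def2-TZVP//B3LYP-D3(BJ)/def2-SVP in the gas phase. The route through the low modes arrives at a 26.6 kcal/mol barrier above the separated molecules, in free energy (low modes after Grimme, 1 M) at ωB97M-V/def2-TZVP//B3LYP-D3(BJ)/def2-SVP in the gas phase.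

So far every count began at the separated molecules. Where else can the count start? From there you find an 18.4 kcal/mol barrier above the complex of the two partners, in electronic energy at ωB97M-V/def2-TZVP//B3LYP-D3(BJ)/def2-SVP in the gas phase. Its companion is a 21.6 kcal/mol barrier above the complex of the two partners, in free energy (harmonic, 1 atm) at ωB97M-V/def2-TZVP//B3LYP-D3(BJ)/def2-SVP in the gas phase. How far apart do the two zeros lie? Counted from the complex of the two partners the barrier in electronic energy at B3LYP-D3(BJ)/def2-SVP in the gas phase is 7.2 kcal/mol higher than counted from the separated molecules. The depth of the complex is no sharp number here: in a double-zeta basis close partners borrow each other's basis functions, and that lowers both the complex and the transition state by a few kcal/mol against the separated molecules.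

Where does the step lead? The step shows a reaction energy of -14.8 kcal/mol between the minima at the two ends of the path, in electronic energy at B3LYP-D3(BJ)/def2-SVP in the gas phase. The path shows a reaction energy of -13.0 kcal/mol between the minima at the two ends of the path, in electronic energy at ωB97M-V/def2-TZVP//B3LYP-D3(BJ)/def2-SVP in the gas phase.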